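The forecaster could see the two drawn structures, the bonds that change, the method and the medium. It saw no number of the calculation.

The reactant `C[C:8]1([CH3:4])[N:1]=[CH:3][O:6][CH2:9]1` is a five-membered ring. C8 carries two methyl groups, one of them C4, and is bonded to N1 and to the ring methylene C9. C9 is bonded to O6, and C3 sits between O6 and N1. The product `C/[C:8](=[N:1]/[CH:3]=[O:6])[CH2:9][CH3:4]` is an open chain. Setting the two drawings side by side, C9-O6 breaks, C8-C4 breaks, and C4-C9 forms, so the methyl group stands on the neighbouring carbon in the product. C8-N1 rises to a double bond, C3-N1 drops to a single bond, and O6-C3 rises to a double bond, so C3 is a formyl carbon in the product.

The forecaster reasoned that oxygen leaving C9 would build electron deficiency at that carbon, and that the methyl group would slide over from C8 to fill it. It expected the barrier to be high, because a neutral and unassisted cleavage of a carbon-oxygen single bond would find little stabilisation of charge in the gas phase. The forecaster argued that the oxygen would get only weak help from becoming a carbonyl oxygen. It reasoned that C9 is a primary site, so the methyl shift should have to compensate for the positive character there. The forecaster thought that ring opening and the conjugated product would help the overall energy rather than the saddle point.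

For the geometry, the forecaster pictured the methyl carbon bridging C8 and C9 almost symmetrically. The breaking bond to C8 was expected to be somewhat shorter than the forming bond to C9. The forecaster judged that breaking and forming would balance in such a bridge, so the transition state should be central.

Now the calculated picture, geometry before energy. In the reactant the calculation gives a C8-C4 distance of 1.53 Å in the reactant as the data set optimised it and a C9-O6 distance of 1.46 Å. The saddle point shows lengths of 2.05 Å for C4-C9 and 1.80 Å for C8-C4 and 2.48 Å for C9-O6 at the transition state. In the product the new bond is found with a C4-C9 distance of 1.54 Å in the product as the data set optimised it.

For how far each bond has come, one convention is needed: the charges are IAO charges and the bond orders are of Wiberg's kind, in the IAO basis, at B3LYP-D3(BJ)/def2-SVP on the data set's geometries. On the carbon-oxygen bond, C9-O6 has made 80% of its change in bond order at the transition state. On the two bonds to the methyl carbon, C4-C9 has made 39% of its change in bond order, and C8-C4 has made 43% of its change in bond order. The calculation also finds that on average the three forming and breaking bonds stand at 54% of their change in bond order. At oxygen the calculation gives O6 with a charge of -0.35 e in the reactant as the data set optimised it, and then O6 with a charge of -0.52 e at the transition state.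

For the energies, energies are given in electronic energy at B97-D3/def2-mSVP in the gas phase, unless something else is named, and a barrier is counted from the reactant as the data set optimised it. The energies at B97-D3/def2-mSVP are those of the data set of Grambow, Pattanaik and Green; the set checked that the motion of the imaginary mode fits the bonds that change and reports no path followed down from the saddle point; bond orders, charges and any energy named at B3LYP-D3(BJ)/def2-SVP are ours, on the data set's geometries. The calculation gives a 62.5 kcal/mol barrier in electronic energy at B97-D3/def2-mSVP in the gas phase (above the reactant as the data set optimised it). Between the two sides it gives a reaction energy of -2.3 kcal/mol in electronic energy at B97-D3/def2-mSVP in the gas phase (between the two sides as the data set optimised them). For the way back it gives a 64.9 kcal/mol reverse barrier in electronic energy at B97-D3/def2-mSVP in the gas phase (above the product as the data set optimised it).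

The verdicts, item by item. On the height of the climb, the blind forecast of 58.0 kcal/mol for the barrier in electronic energy at B97-D3/def2-mSVP in the gas phase (above the reactant as the data set optimised it) came out 4.5 kcal/mol too low. On the forming bond, the blind forecast of 2.05 Å for C4-C9 at the transition state came out exactly right, which counts as a hit. On the breaking bond to the methyl carbon, the forecast of 1.95 Å for C8-C4 came out 0.15 Å too long, which counts as a hit. On the position of the saddle point, the blind forecast that the transition state would be central holds: the saddle point is central.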